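Which bonds have to be made and broken in `ClC=[C:6]=[O:1].CC(C)[CH:5]=[C:7]=O>>CC(C)[C@@H:5]1/[C:6](=C\Cl)[O:1][C:7]1=O`, and how high is the barrier to it?

Start with the bonds. C5-C6 forms and C7-O1 forms, so two new bonds appear. None breaks outright: C5-C7 drops to a single bond, and C6-O1 drops to a single bond.

Now take the partners one at a time. The chlorine-bearing ketene is `ClC=[C:6]=[O:1]`. Its chain runs from the carbon that carries the chlorine through C6 to O1, with a double bond on each side of C6. The other ketene is `CC(C)[CH:5]=[C:7]=O`. C5 carries a hydrogen and the isopropyl group, and C7 carries an unlabelled oxygen, again with a double bond on each side of the middle carbon.

So each partner has two double bonds in a row, and one of the two takes part in the reaction. In the chlorine-bearing ketene that is C6-O1. The other double bond at C6, to the carbon with the chlorine, is still there in the product, where it stands outside the ring. In the isopropyl ketene the bond that takes part is C5-C7. The double bond from C7 to its unlabelled oxygen stays as well, and it is the carbonyl group of the product.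

Now read the product, `CC(C)[C@@H:5]1/[C:6](=C\Cl)[O:1][C:7]1=O`, atom by atom. Go from C5 to C6, from C6 to O1, from O1 to C7 and from C7 back to C5. That is a four-membered ring with one oxygen in it, a lactone, and C7 is its carbonyl carbon. C5 still holds its hydrogen and the isopropyl group, and as drawn it is a stereocentre. C6 holds the double bond to the carbon with the chlorine.

With the bonds in hand, we can turn to the energy.

Energies are electronic, at B3LYP-D3(BJ)/def2-SVP; the barrier is counted from the complex of the two partners; each number in a solvent rests on single points at the gas-phase geometries and is set against the gas phase; 0.5 kcal/mol or less counts as about the same.

The calculation gives the step a barrier of 16.8 kcal/mol in the gas phase.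

In the conductor-like model acetonitrile lowers the barrier by 4.9 kcal/mol and toluene lowers it by 2.6 kcal/mol.

In SMD acetonitrile lowers the barrier by 5.1 kcal/mol and toluene lowers it by 2.2 kcal/mol.

For each solvent the two continuum models, the conductor-like one and SMD, give barriers within 0.5 kcal/mol of each other.

By charge is meant the IAO charge.

The labelled atoms are C5, the carbon with the isopropyl group, C7, the carbon next to it that bears the unlabelled oxygen, and C6 and O1, the carbon and oxygen of the other ketene's carbonyl group; at them C5-C6 and C7-O1 form, while C5-C7 and C6-O1 each drop to a single bond.

At the transition state the labelled atoms bear 0.14 e more charge, signs aside, than at the reactant end of the path.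

Of every 100 steps computed alike whose labelled atoms bear over 0.10 e more charge, signs aside, at the transition state, acetonitrile in the conductor-like model lowers the barrier in 64, leaves it about the same in 20 and raises it in 16: this step is one of the 64 with the lower barrier; in SMD acetonitrile lowers this step's barrier.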